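`CC[C:5](=[C:4]=[O:3])[C:10](C)=[O:2].[CH2:9]=[O:7]`

O2-C9 and C4-O7 are the two bonds you have to make in this reaction: `CC[C:5](=[C:4]=[O:3])[C:10](C)=[O:2].[CH2:9]=[O:7]>>CC[C:5]1=[C:10](C)[O:2][CH2:9][O:7][C:4]1=[O:3]`. As drawn, from left to right, this step is a [4+2] cycloaddition of an alpha-oxoketene with a carbonyl compound to a 1,3-dioxin-4-one. What are you starting from? The alpha-oxoketene `CC[C:5](=[C:4]=[O:3])[C:10](C)=[O:2]` has O3 double-bonded to C4 and C4 double-bonded to C5; C5 carries an ethyl group and the acetyl carbon C10, which holds a methyl group and a double bond to its oxygen, O2. The partner `[CH2:9]=[O:7]` is formaldehyde: C9 bears two hydrogens and a double bond to O7. Where does each new bond go? O2 joins C9, and O7 joins C4. And what has to break? Three double bonds give way: C9-O7, O2-C10 and C5-C4 each drop to a single bond, while C10-C5 rises to a double bond. What do you end up with? You get a new six-membered ring in which C9 is a methylene group between O2 and O7, and C4 bears O3, O7 and C5. Barriers from the separated molecules, in electronic energy, in the gas phase, on geometries optimised at B3LYP-D3(BJ)/def2-SVP. From B3LYP/def2-SVP to B3LYP-D3(BJ)/def2-SVP this step's barrier goes from 7.1 kcal/mol to 2.4 kcal/mol: by -4.7 kcal/mol. For that change the class's median is -5.8 kcal/mol over 86 steps computed alike; eight of ten lie between -7.5 kcal/mol and -4.6 kcal/mol; this step lies inside that span. For a next step of this class computed alike, add the class's median to its barrier at B3LYP/def2-SVP and allow 1.7 kcal/mol either way for the barrier at B3LYP-D3(BJ)/def2-SVP: of the steps counted, eight of ten or more bear that out. If nothing is added, this step's barrier at B3LYP/def2-SVP is 4.7 kcal/mol off the one at B3LYP-D3(BJ)/def2-SVP; once the median is added the distance is 1.1 kcal/mol (the sum: 1.3 kcal/mol): within the allowance. The 86 steps counted include this step.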